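Here is a step, `FC(F)(F)c1ccc([CH2:5]/[CH:6]=[CH:1]\[CH:8]=[CH:9]/[CH:10]=[CH2:3])cc1>>FC(F)(F)c1ccc(/[CH:5]=[CH:6]/[CH:1]=[CH:8]\[CH:9]=[CH:10]/[CH3:3])cc1`: what does it do to its bonds, and how far does its barrier depend on the calculation behind it?

The bond to be made is H5-C3, and the bond to be broken is H5-C5. The step drawn here, read from left to right, is a [1,7]-sigmatropic hydrogen shift.

Start with the reactant. It is an open chain of seven carbons, in the order C5, C6, C1, C8, C9, C10, C3, with a benzene ring on C5. The trifluoromethyl group stands on the ring carbon para to the one that bears C5. C5 is the one saturated carbon of the chain: it bears the benzene ring, C6, H5 and a second hydrogen. Double bonds join C6 to C1, C8 to C9 and C10 to C3, and the first two of these are drawn cis. C6, C1, C8, C9 and C10 each bear one hydrogen. C3 is a methylene end, with two hydrogens and C10 as its only carbon neighbour. The benzene ring and the trifluoromethyl group stay as drawn on both sides.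

Now the changes along the chain. H5 leaves C5 and attaches to C3, at the other end. C5-C6 rises to a double bond, C1-C8 rises to a double bond, and C9-C10 rises to a double bond. C6-C1 drops to a single bond, C8-C9 drops to a single bond, and C10-C3 drops to a single bond.

The product is again an open chain, now with a methyl end: C3 bears the former H5 and two further hydrogens, while C5 bears the benzene ring and one hydrogen. Its new double bond C5-C6 is drawn trans, and the new double bonds C1-C8 and C9-C10 are drawn cis.

Electronic energies in the gas phase, barriers from the reactant at its lowest located minimum; both levels on geometries from B3LYP-D3(BJ)/def2-SVP. At B3LYP/def2-SVP this step's barrier is 20.6 kcal/mol, at B3LYP-D3(BJ)/def2-SVP 18.1 kcal/mol: a move by -2.5 kcal/mol. Over 210 steps of the class, computed alike, that change has a median of -2.5 kcal/mol; its middle eight tenths run from -4.8 kcal/mol to -1.0 kcal/mol: this step lies inside that span. The barrier at B3LYP/def2-SVP with the class's median added came within 2.3 kcal/mol of the barrier at B3LYP-D3(BJ)/def2-SVP in eight of ten or more of these steps: allow for as much on a next step of the class. On this step itself 20.6 kcal/mol with the median added gives 18.1 kcal/mol, 0.0 kcal/mol from the 18.1 kcal/mol at B3LYP-D3(BJ)/def2-SVP: within that allowance; with nothing added the two barriers lie 2.5 kcal/mol apart; this step is one of the 210 steps counted.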